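In the step `C[SiH:6](C)[CH2:1][C:8](c1ccc(C=O)cc1)=[O:4]>>C[SiH:6](C)[O:4][C:8](c1ccc(C=O)cc1)=[CH2:1]`, silicon Si6 carries two methyl groups and one hydrogen and is bonded to C1, a methylene carbon next to the carbonyl carbon C8. C8 carries O4 and a benzene ring with a formyl group para to it. On the right-hand side, O4 carries the silyl group and C8 is doubly bonded to C1. The ring and its formyl group are drawn alike on both sides. Si6-O4 forms and Si6-C1 breaks, while C1-C8 rises to a double bond and C8-O4 drops to a single bond. The step drawn here, read from left to right, is a 1,3-shift of a silyl group from carbon to oxygen.

The forecaster pictured Si6 bridging C1 and O4 in a cyclic transition state. The forecaster reasoned that silicon would expand its coordination readily. O4 would then approach Si6 with Si6-C1 still largely intact, and a transient pentacoordinate silicon would result. The forecaster thought that the charge developing on C1 would pass into the pi system as Si6-C1 lengthened. Si6-O4 was therefore expected to form earlier along the path than Si6-C1 would break, in a single stage with no intermediate. The forecaster reasoned that the pivot of the carbonyl toward silicon would cost energy and that the stronger silicon-oxygen bond would keep that cost in check. The forecaster expected a clearly exothermic step and therefore a central transition state.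

The level is B3LYP-D3(BJ)/def2-SVP in the gas phase and the energies are given in electronic energy, unless something else is named; a barrier is counted from the minimum at the reactant end of the path. By bond order is meant the Wiberg bond order in the IAO basis, by charge the IAO charge.

The atoms to watch are Si6, O4 and C1. At 2% of the stretch of the path in which the bonds change the electronic energy at B3LYP-D3(BJ)/def2-SVP in the gas phase is 9.0 kcal/mol above the minimum at the reactant end of the path, with Si6-O4 at 2.59 Å (bond order 0.06), Si6-C1 at 1.93 Å (0.81).

Where does the transition state lie? The transition state comes at 62% of the stretch of the path in which the bonds change. The blind forecast that the transition state would be central holds: judged by how far the bond changes have come at the transition state, 55% on average (under 40% early, over 60% late), the transition state is central; the per cent of the stretch says where it lies on the way, which is another measure.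

Do Si6-O4 and Si6-C1 change together or one after the other? Si6-O4 is half changed at 58% of the stretch of the path in which the bonds change, and Si6-C1 is half changed at 59% of that stretch. At the saddle point itself, Si6-O4 and Si6-C1 are about equally far along at the transition state. On the sequence at Si6, the blind forecast that Si6-O4 would change before Si6-C1 along the path stays open: the calculation does not settle it.

Now the shape of the path. The forecast that the path would run in one stage holds: the path runs in one stage.

The climb comes out as a barrier of 27.7 kcal/mol in electronic energy above the minimum at the reactant end of the path at ωB97M-V/def2-TZVP//B3LYP-D3(BJ)/def2-SVP in the gas phase. Beside it stands a barrier of 31.2 kcal/mol in electronic energy above the minimum at the reactant end of the path at B3LYP-D3(BJ)/def2-SVP in the gas phase. The blind forecast of 30.0 kcal/mol for the barrier in electronic energy above the minimum at the reactant end of the path at B3LYP-D3(BJ)/def2-SVP in the gas phase came out 1.2 kcal/mol too low, which counts as a hit.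

Further along the path, attention stays on Si6. At 74% of the stretch of the path in which the bonds change the electronic energy at B3LYP-D3(BJ)/def2-SVP in the gas phase is 28.0 kcal/mol above the minimum at the reactant end of the path, with Si6-O4 at 1.89 Å (bond order 0.55), Si6-C1 at 2.41 Å (0.21). The point at 74% of that stretch is not the path's end: its energy stands 36.4 kcal/mol above the minimum at the product end of the path. The step has a reaction energy in electronic energy between the minima at the two ends of the path at B3LYP-D3(BJ)/def2-SVP in the gas phase that comes to -8.4 kcal/mol.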